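Start with the groups that sit on the reacting atoms, and keep the step as drawn in front of you: `O=[c:5]1[o:2][n:7][c:9](-[c:6]2ccc(-c3ccc(F)cc3)nc2)[o:3]1>>O=[C:5]=[O:2].Fc1ccc(-c2cc[c:6]([N:7]=[C:9]=[O:3])cn2)cc1`. As drawn, from left to right, this step is a loss of carbon dioxide from a dioxazolone to an isocyanate (the Lossen type).

What stands on the left? One molecule, built on a five-membered ring that holds two oxygens, one nitrogen and two carbons. One of those ring carbons, C5, carries a carbonyl oxygen outside the ring and is bonded to O2 and O3 inside it. O2 is bonded to N7, and O3 is bonded to the other ring carbon, C9. What sits on C9? A pyridine ring, attached through its carbon C6. That pyridine bears a fluorophenyl group on a carbon next to the pyridine nitrogen.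

What stands on the right? Two molecules. One is carbon dioxide, with C5 at its centre between O2 and the carbonyl oxygen of the left side. The other is the isocyanate, whose chain of N7, C9 and O3 stands on C6 of the pyridine.

Which bond is new? C6-N7 forms. Which bonds are gone? C6-C9 breaks, N7-O2 breaks and C5-O3 breaks. And the oxygens that stay where they were? O3 remains on C9, and C9-O3 rises to a double bond. O2 remains on C5, and O2-C5 rises to a double bond.

Both reaction energies are taken between the separate, relaxed molecules of the two sides, the reactant side's energy being taken off the product side's; everything here is at B3LYP-D3(BJ)/def2-SVP in the gas phase, the geometries and harmonic frequencies too; throughout this class one molecule becomes two; 298.15 K, every species an ideal gas at 1 atm. This step's reaction energy is -41.4 kcal/mol in electronic energy and -55.5 kcal/mol in free energy: a correction of -14.1 kcal/mol. -12.7 kcal/mol is the entropy term by itself: splitting one molecule into two trades vibration for translation and rotation; the remaining -1.4 kcal/mol of the correction comes from zero-point energy and thermal enthalpy. Over 8,144 computed steps of every class in which one molecule becomes two (up to 24 non-hydrogen atoms), around a median of -15.1 kcal/mol, four in five of the corrections lie from -17.1 kcal/mol to -13.3 kcal/mol; without a class to go by, the estimate is the electronic reaction energy less 15.1 kcal/mol, give or take 2.0 kcal/mol. The margin is too narrow for some kinds of splitting, though, which take off about 18 kcal/mol. -14.1 kcal/mol is the median correction of 256 counted steps of this one class; four in five of them lie from -14.6 kcal/mol to -13.7 kcal/mol; the step told here stands inside that range. The class's rule gives a further step's reaction energy in free energy as its electronic reaction energy less 14.1 kcal/mol, give or take 0.5 kcal/mol (how far that range reaches from its median); such a margin covers the correction alone and says nothing of how accurate either reaction energy is. Worked on this step, the rule by the count of molecules gives -56.5 kcal/mol; computed: -55.5 kcal/mol; 1.0 kcal/mol apart, inside the count's margin of 2.0 kcal/mol. With the class's median, -41.4 kcal/mol less 14.1 kcal/mol, the estimate for this step, -55.5 kcal/mol, meets the computed value to the tenth; here the class's rule comes nearer.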